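The question is how high the barrier of the step `C[C:1]([CH:5]=[CH2:8])([O:11][c:10]1c(Cl)c([C@H](C(c2cc(c(c(c2)Cl)O)Cl)c2cc(c(c(Cl)c2)O)Cl)c2cc(c(O)c(c2)Cl)Cl)[cH:2][cH:7][cH:4]1)C>>[CH:5](=[C:1](C)C)[CH2:8][C@@H:4]1[C:10](C(=C([CH:2]=[CH:7]1)[C@H](C(c1cc(Cl)c(c(Cl)c1)O)c1cc(c(O)c(Cl)c1)Cl)c1cc(Cl)c(O)c(Cl)c1)Cl)=[O:11]` is, and how long C8-C4 and C1-O11 are at its transition state.

The forecaster reasoned that the price of this step should lie mainly in giving up the benzene ring for a cyclohexadienone. Read left to right, the step is the Claisen rearrangement of an allyl aryl ether. In the reactant, C1 carries two methyl groups and the vinyl group, and O11 joins it to the ring carbon C10. One ring neighbour of C10 bears chlorine, and the other is C4, which bears hydrogen. In the product, C1-O11 has broken, C8 is bonded to C4, C10 is a carbonyl carbon, C8-C5 has become a single bond, and C1 and C5 share a double bond.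

The two methyl groups on C1 should lower the cost noticeably. The forecaster argued that they should weaken the C1-O11 bond, that they should stabilise partial positive charge and radical character at C1, and that they should give a more substituted alkene. The forecaster judged that the methylene end C8 and the hydrogen-bearing C4 should form their bond easily. The chlorine on the other ring neighbour of C10 should help slightly by twisting the ether and by making the phenoxy fragment a better leaving partner. The forecaster thought the remote triarylethyl substituent should have only a small effect.

The forecaster pictured a dissociative transition state with C1-O11 strongly stretched. In the forecaster's view the weak tertiary bond and a fragment pair resembling a phenoxy and a dimethylallyl unit should favour that picture. The forecaster expected C8-C4 to remain the longer of the two bonds.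

Coordinates and energies were taken from a neural network potential named OrbMol v2. For what comes next, the measure is gas-phase electronic energy, from the reactant-side minimum.

The calculation arrives at a barrier that comes to 31.8 kcal/mol. The blind forecast of 31.0 kcal/mol for the barrier came out 0.8 kcal/mol too low. Next comes a reaction energy that comes to 6.9 kcal/mol between the path's two minima. The barrier is that of one initial conformer.

Now the bonds, and in this part the Wiberg bond orders are those of GFN2-xTB. The two bonds named in the question show up as C8-C4 with a bond order of 0.31 at the saddle point and C1-O11 with a bond order of 0.24. The ring carbons add C10-C4 with a bond order of 1.19, C4-C7 with a bond order of 1.28 and C7-C2 with a bond order of 1.57. On the oxygen side stands O11-C10 with a bond order of 1.48. The allyl unit shows C5-C1 with a bond order of 1.40 and C8-C5 with a bond order of 1.50.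

The lengths complete the answer. The reactant has C1-O11 at 1.46 Å at the path's reactant end. Against that stands C1-O11 at 2.17 Å at the saddle; the forecast of 2.40 Å for C1-O11 ended up 0.23 Å too long. The product has C8-C4 at 1.57 Å in the path's last minimum. Set beside it is C8-C4 at 2.20 Å at the transition state. For the forming bond, the forecast of 2.50 Å for C8-C4 came out 0.30 Å too long. The potential was built to copy ωB97M-V with def2-TZVPD. To agree with DFT on similar steps, the energy of the saddle point was lowered by three tenths of a kcal/mol.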